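`CS[CH:5]=[C:3]=O.C[C:8]1=[CH:6]C1`

A methylthio group sits on C5 of the ketene `CS[CH:5]=[C:3]=O`, and a methyl group sits on C8 of the cyclopropene `C[C:8]1=[CH:6]C1`; the product as drawn is `CS[C@@H:5]1[C:3](=O)[C@H:6]2C[C@@:8]12C`. As drawn, from left to right, this step is a [2+2] cycloaddition of a ketene with an alkene to a cyclobutanone.

Ketene partner, for my own later reference: C5 carries the sulfur of the methylthio group and one hydrogen, and it is double-bonded to C3. C3 is the central carbon of the cumulated unit, double-bonded to C5 on one side and to oxygen on the other, with no hydrogen on it. Cyclopropene partner: the double bond runs between C6 and C8, inside a three-membered ring closed by a methylene carbon bonded to both of them. C8 bears the methyl group and C6 bears one hydrogen.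

Watch the pairing, since the labels fix it. Two bonds form. C5-C8 forms between the ketene carbon with the sulfur on it and the ring carbon with the methyl group on it. C3-C6 forms between the central ketene carbon and the ring carbon with the hydrogen on it. C5-C3 drops to a single bond, and C6-C8 drops to a single bond. The methylene carbon changes none of its bonds, and nothing leaves: every atom of both molecules ends up in the one product.

New in the product is a four-membered ring of C5, C3, C6 and C8, which shares the C6-C8 bond with the three-membered ring. C3 is now a ketone carbon, and C8 now bears four carbons. The drawing marks three stereocentres, at C5, C6 and C8.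

Electronic energies in the gas phase, barriers from the separated molecules; both levels on geometries from B3LYP-D3(BJ)/def2-SVP. This step's barrier reads 14.7 kcal/mol at M06-2X/def2-TZVP and 15.1 kcal/mol at ωB97M-V/def2-TZVP, a move by +0.4 kcal/mol. Of its class 86 steps are computed alike: for them that move has a median of +0.1 kcal/mol, and eight of ten lie between -0.5 kcal/mol and +0.5 kcal/mol: this step lies inside that span. Between M06-2X/def2-TZVP and ωB97M-V/def2-TZVP the class's median move is small, +0.1 kcal/mol: on a next step of this class computed alike it is the allowance that counts: 0.6 kcal/mol around the barrier at M06-2X/def2-TZVP with the median added, as in eight of ten or more of these steps. Tried on this step: 14.8 kcal/mol expected, 15.1 kcal/mol found at ωB97M-V/def2-TZVP: off by 0.3 kcal/mol, inside the allowance.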